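Student: How does `C/[N:6]=[N+:5](\C)[N-:4]c1ccccc1F.Br[C:9]#[CH:2]>>C[N:6]1[N:5](C)[N:4](c2ccccc2F)[C:9](Br)=[CH:2]1` run, and how high is its barrier?

Tutor: Let us begin with the bonds. N6-C2 forms, and N4-C9 forms. Those two new bonds tie the ends of the azimine to the two carbons of the alkyne. N6-N5 is drawn double in the azimine and drops to a single bond in the ring. C2-C9 is drawn triple in the alkyne and double in the ring.

Now read the partners atom by atom. The azimine is a chain of three nitrogens, N6, N5 and N4. N5 carries the positive formal charge and a methyl group, N4 carries the negative formal charge and the fluorophenyl ring, and N6 carries the second methyl group. The alkyne has bromine on C9 and hydrogen on C2. C9 is the carbon that meets N4, so the bromine ends up on the ring carbon beside the aryl-bearing nitrogen, and C2 keeps its hydrogen beside N6. The drawn product is a five-membered ring of N6, N5, N4, C9 and C2, with a methyl group on each of N6 and N5 and the aryl ring on N4. N5 stays bonded to both of its nitrogen neighbours, and it becomes the ring atom opposite the C2-C9 edge.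

As drawn, from left to right, this step is a 1,3-dipolar cycloaddition of an azimine to an alkyne.

Two conventions come before any numbers. Energies are given in electronic energy at B3LYP-D3(BJ)/def2-SVP in the gas phase, unless something else is named, and a barrier is counted from the complex of the two partners. Likewise, charges are IAO charges and bond orders are Wiberg bond orders in the IAO basis.

Now look at the pairs N6 and C2, and N4 and C9. At 3% of the stretch of the path in which the bonds change the electronic energy at B3LYP-D3(BJ)/def2-SVP in the gas phase is 9.0 kcal/mol above the complex of the two partners, with N6-C2 at 2.43 Å (bond order 0.08), N4-C9 at 2.80 Å (0.05).

Where does the transition state lie on this stretch? The transition state comes at 38% of the stretch of the path in which the bonds change. Judged by how far the bond changes have come, the transition state is early.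

How high is that transition state? The calculation gives a barrier of 16.5 kcal/mol in electronic energy above the complex of the two partners at B3LYP-D3(BJ)/def2-SVP in the gas phase. The same saddle point carries a barrier of 21.1 kcal/mol in electronic energy above the complex of the two partners at ωB97M-V/def2-TZVP//B3LYP-D3(BJ)/def2-SVP in the gas phase. The path has a single stage.

How far have N6-C2 and N4-C9 come at the close of the stretch? At 99% of the stretch of the path in which the bonds change the electronic energy at B3LYP-D3(BJ)/def2-SVP in the gas phase is 29.3 kcal/mol below the complex of the two partners, with N6-C2 at 1.42 Å (bond order 1.11), N4-C9 at 1.65 Å (0.87). At 99% of that stretch the path is not yet at its end: the energy there lies 23.7 kcal/mol above the minimum at the product end of the path. The step comes out with a reaction energy in electronic energy between the minima at the two ends of the path at B3LYP-D3(BJ)/def2-SVP in the gas phase that comes to -53.0 kcal/mol.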